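Exam question: trace this step along its path from the two reactants to the ring product, and say where its transition state lies, how high its barrier stands and how the new bonds compare.

In `O=C[C:7]#[N+:8][S-:1]` an aldehyde group sits on C7, C7 is triple-bonded to N8, N8 bears the formal positive charge and the terminal atom S1 bears the formal negative charge. In `O=C(C1CC1)[CH:6]=[CH2:5]` C5 is a bare methylene end, doubly bonded to C6, and C6 carries a ketone group whose other side is a cyclopropane ring. The product drawn is `O=C[C:7]1=[N:8][S:1][CH2:5][C@H:6]1C(=O)C1CC1`. Its new ring has five atoms, three from the first reactant and two from the second. C7 is joined to C6, the carbon bearing the ketone group, and S1 is joined to C5, the methylene end, so a ring closes with the aldehyde and ketone groups on neighbouring ring carbons. Two bonds form, C7-C6 and S1-C5. C6-C5 drops to a single bond, and C7-N8 is drawn triple on the left and double on the right. The formal charges on N8 and S1 are gone in the product as drawn, and C6 is drawn there as a stereocentre. The cyclopropane ring and both carbonyl groups stand on neither side of the list of changing bonds.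

The step drawn here, read from left to right, is a 1,3-dipolar cycloaddition of a nitrile sulfide to an alkene.

What follows is electronic energy at B3LYP-D3(BJ)/def2-SVP in the gas phase wherever nothing else is named, with each barrier counted from the complex of the two partners. Throughout, the bond orders are of Wiberg's kind, in the IAO basis and the charges are IAO charges.

The atoms to watch are C7 with C6, and S1 with C5: at 24% of the stretch of the path in which the bonds change the electronic energy at B3LYP-D3(BJ)/def2-SVP in the gas phase is 6.8 kcal/mol above the complex of the two partners, with C7-C6 at 2.49 Å (bond order 0.11), S1-C5 at 2.81 Å (0.16).

Where does the transition state lie on this path? The transition state lies at 41% of the stretch of the path in which the bonds change, and judged by how far the bond changes have come, the transition state is early.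

How high is the top of the path? The calculation finds an 8.6 kcal/mol barrier in electronic energy above the complex of the two partners at B3LYP-D3(BJ)/def2-SVP in the gas phase, next to a 10.6 kcal/mol barrier in electronic energy above the complex of the two partners at ωB97M-V/def2-TZVP//B3LYP-D3(BJ)/def2-SVP in the gas phase.

Do C7-C6 and S1-C5 change together or one after the other? At the transition state, S1-C5 and C7-C6 are about equally far along.

How many stages does the path have? The path has a single stage.

The pairs C7 with C6 and S1 with C5 are the ones to read once more: at 97% of the stretch of the path in which the bonds change the electronic energy at B3LYP-D3(BJ)/def2-SVP in the gas phase is 24.5 kcal/mol below the complex of the two partners, with C7-C6 at 1.58 Å (bond order 0.92), S1-C5 at 2.10 Å (0.88).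

The point at 97% of that stretch is not the path's end: its energy stands 9.0 kcal/mol above the minimum at the product end of the path. The calculation gives a -33.5 kcal/mol reaction energy in electronic energy between the minima at the two ends of the path at B3LYP-D3(BJ)/def2-SVP in the gas phase. This step's reaction energy is better taken from ωB97M-V/def2-TZVP, which on the same geometries gives -44.4 kcal/mol.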